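The ring of atoms in which the bonds change has four members at the saddle point, and it arises in this reaction: `N[NH:7][C:5](=O)[N:4]=[CH2:6]>>N[NH:7][CH2:6][N:4]=[C:5]=O`. What changes in this step is this: a carbon-nitrogen bond forms, a carbon-nitrogen bond breaks, a carbon-nitrogen single bond becomes a double bond and a carbon-nitrogen double bond becomes a single bond; the class of this step holds steps that start from one molecule, taken from a public data set and computed anew, that share one pattern of such changes with it. Of a structure only the changing bonds, and which of them have an atom in common, decide on membership; 10 non-hydrogen atoms is the largest member's size.

The reactant is one open-chain molecule, and every heavy atom in it lies on an unbranched chain apart from the carbonyl oxygen. Its carbonyl carbon, C5, carries that oxygen and two nitrogens, N4 and N7. N7 bears one hydrogen and a terminal amino group, and with that group it makes up a hydrazine unit. N4 bears no hydrogen; it is singly bonded to C5 and doubly bonded to C6, a methylene end with two hydrogens. The reacting atoms C6, N4, C5 and N7 are consecutive along the chain, with C6 and N7 at the two ends of that stretch. The bond N7-C6 forms and N7-C5 breaks. C6-N4 drops to a single bond, and C5-N4 rises to a double bond. The product is an open-chain isocyanate, in which C6 is a methylene carbon linking N7 to N4, and C5 has two neighbours, N4 and the oxygen, each joined to it by a double bond.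

In this class one molecule passes through the saddle point; level, geometries and harmonic frequencies: B3LYP-D3(BJ)/def2-SVP, gas phase; both barriers count from the minimum at the reactant end of the path. Vibrations keep half a quantum each even at absolute zero: the zero-point energy; its change on the way to the saddle point goes into the barrier. The electronic barrier of this step, 47.8 kcal/mol, becomes 47.1 kcal/mol with zero-point energy: the correction amounts to -0.7 kcal/mol. Four in five of 99 counted steps of the class show a correction from -2.5 kcal/mol to -0.8 kcal/mol, median -1.6 kcal/mol; this step's correction lies over that range. For a further step of the class: its electronic barrier less 1.6 kcal/mol, margin 0.9 kcal/mol: enough in at least four of five counted steps. Tried on this step: 47.8 kcal/mol with 1.6 kcal/mol taken off comes to 46.2 kcal/mol; the calculation gives 47.1 kcal/mol: 0.9 kcal/mol off, inside the margin; the margin is the greater distance from the median to an end of the range, so a step past the end nearer the median may still fall inside it.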